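Bonds to track in `CN(C)C(=O)[C@H:7]1[CH2:2][C:6](=O)[O:5]1>>CN(C)C(=O)[CH:7]=[CH2:2].O=[C:6]=[O:5]`: C2-C6 and C7-O5 are the two that break. The step drawn here, read from left to right, is a loss of carbon dioxide from a beta-lactone ([2+2] cycloreversion to an alkene). The left side is a single molecule, a four-membered ring of three carbons and one oxygen, with a carbonyl oxygen on one ring carbon and a dimethylamide group on another. O5 is the ring oxygen, bonded to C6 and C7. C6 is the ring carbonyl carbon, double-bonded to its own oxygen and joined to C2. C2 is a methylene between C6 and C7. C7 carries one hydrogen and the carbonyl carbon of the dimethylamide group, and it is the one stereocentre drawn. The two broken bonds share no atom, and the ring falls into a C2-C7 fragment and an O5-C6 fragment. The right side has two molecules: `[CH2:2]=[CH:7]C(=O)N(C)C`, an alkene with the dimethylamide group on C7 and a methylene end at C2, and `O=[C:6]=[O:5]`, built from C6, O5 and the carbonyl oxygen of C6. The drawing joins no pair of atoms that was unbonded on the left: C2-C7 rises to a double bond, and O5-C6 rises to a double bond. The stereo mark at C7 is gone on the right. By reaction energy is meant the difference between the separate, relaxed molecules of the two sides; all energies are electronic energies in the gas phase; both levels are run on one set of geometries, from B3LYP-D3(BJ)/def2-SVP. For this step the calculation gives a reaction energy of -9.4 kcal/mol at B3LYP-D3(BJ)/def2-SVP and of -8.8 kcal/mol at ωB97M-V/def2-TZVP; the shift is +0.6 kcal/mol. In this class, with 172 steps counted, the same change of level shifts the reaction energy by +1.2 kcal/mol in the median, by +0.3 kcal/mol to +1.7 kcal/mol in eight of ten; this step, one of those counted, lies inside that span. For a further step in this class, the estimate of the reaction energy at ωB97M-V/def2-TZVP is the value at B3LYP-D3(BJ)/def2-SVP plus 1.2 kcal/mol, with a margin of 0.9 kcal/mol (how far the span above reaches from its median); such a margin covers the move from one level to the other and says nothing of the error left at the second. This step by the rule: -9.4 kcal/mol plus 1.2 kcal/mol comes to -8.2 kcal/mol, where ωB97M-V/def2-TZVP gives -8.8 kcal/mol; the difference, 0.6 kcal/mol, is inside the margin.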